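`COC(=O)c1ccc([CH2:8][C:3][O:2]C)cc1`

Take two bonds, H8-C3 and H8-C8, and look for them in the step as you see it drawn: `COC(=O)c1ccc([CH2:8][C:3][O:2]C)cc1>>COC(=O)c1ccc(/[CH:8]=[CH:3]/[O:2]C)cc1`. As drawn, from left to right, this step is a 1,2-shift of hydrogen in a singlet carbene.

What do you have on the left? You have one neutral molecule, a methyl benzoate with a side chain para to the ester group. Look at that chain: C8 is a methylene carbon joined to the ring, and C3, the carbene carbon, is joined to C8 and carries a methoxy group through O2. C3 has no hydrogen at all on this side. And on the right? Again you have one molecule, this time an enol ether, with the ester group on the ring as before. Which bond is new on the product side? H8-C3 forms, and the carbene carbon now carries a hydrogen. Which bond is gone? H8-C8 breaks, and C8 is left with one hydrogen where it held two. So one atom, H8, stands in both of these bonds. What becomes of the link between the two carbons? C8-C3 rises to a double bond, and the product is drawn trans across it: the ring on C8 and O2 on C3 lie on opposite sides.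

Geometries, harmonic frequencies and energies are all computed at B3LYP-D3(BJ)/def2-SVP in the gas phase; for both reaction energies the reactant side's energy is taken off the product side's: a difference between the reactant and the product, each at its lowest located minimum; throughout this class one molecule becomes another. For this step the calculation gives a reaction energy of -56.0 kcal/mol in electronic energy and of -53.9 kcal/mol with zero-point energy: its correction is +2.1 kcal/mol. Zero-point energy is what vibrations hold even at absolute zero; no molecule is gained or lost here, so the correction reflects stiffer or softer vibrations, not more or fewer of them. Over 14,077 computed steps of every class in which one molecule becomes another (up to 26 non-hydrogen atoms), the corrections centre on a median of 0.0 kcal/mol, with four in five between -0.9 kcal/mol and +1.8 kcal/mol; so a step of no known class is estimated by its electronic reaction energy unchanged, with 1.8 kcal/mol as the margin. Counting this class alone, 117 steps give a median correction of +1.6 kcal/mol, four in five between +0.8 kcal/mol and +2.0 kcal/mol; this step's own correction lies over that range. The class's rule gives a further step's reaction energy with zero-point energy as its electronic reaction energy plus 1.6 kcal/mol, give or take 0.8 kcal/mol, as far as that range reaches from the median; such a margin covers the correction alone and says nothing of how accurate either reaction energy is. This step by the coarser rule: -56.0 kcal/mol unchanged, against -53.9 kcal/mol from the calculation, a gap of 2.1 kcal/mol, outside that rule's margin of 1.8 kcal/mol. By the class's median, -56.0 kcal/mol plus 1.6 kcal/mol, the estimate for this step is -54.4 kcal/mol: a gap of 0.5 kcal/mol to the computed -53.9 kcal/mol, inside the class's margin of 0.8 kcal/mol; of the two the class's rule lands nearer; since the class's margin is the longer side of the class's range, a step beyond the end nearer the median can still lie inside that margin.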